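Student: In this rearrangement, which atom is most positive at the transition state of the three places along the path: the nitrogen of the amino group on the methylene carbon?

Tutor: Here is the reaction as drawn.

`C=N/[C:4](=[NH+:7]/[NH-:6])[CH2:8][NH2:1]>>C=N[C:4]([NH:7][NH:6][NH2:1])=[CH2:8]`

The reactant is a chain with a methylene imine at one side, a central carbon that is doubly bonded to a protonated nitrogen bearing a terminal anionic nitrogen, and an aminomethyl group. In the product the amino group sits at the end of a chain of three nitrogens and the methylene is a terminal alkene carbon. N6-N1 forms and N1-C8 breaks, while C4-N7 drops to a single bond and C4-C8 rises to a double bond.

Atom by atom, the IAO charge, at B3LYP-D3(BJ)/def2-SVP, in e at the reactant end of the path, then at the transition state, then at the product end: N6 -0.45, -0.23, -0.22; N1 -0.55, -0.22, -0.46; C8 -0.15, -0.15, -0.38; C4 0.08, -0.07, 0.20; N7 0.01, -0.30, -0.26.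

N1 is the amino nitrogen you asked about, and C4 is the central carbon that holds the imine nitrogen, the methylene and the nitrogen chain; of the three places it is at the transition state that N1 is most positive: by 0.33 e against the reactant end of the path, by 0.24 e against the product end; of the three places it is at the transition state that C4 is most negative: by 0.15 e against the reactant end of the path, by 0.27 e against the product end.

N7 is the nitrogen drawn with the formal positive charge, set between C4 and the anionic N6, and on the way to the transition state N7 has become more negative by 0.31 e: the largest such shift among the labelled atoms.

Bond by bond, the Wiberg order (IAO basis, at B3LYP-D3(BJ)/def2-SVP) at the reactant end of the path, the transition state, the product end: N6-N1 0.04, 0.82, 1.02; N1-C8 1.01, 0.77, 0.01; N7-N6 1.43, 1.11, 1.02; C4-C8 1.01, 1.13, 1.72.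

The amino nitrogen N1 is an end of both bonds; of the bonds that form or break, N6-N1, which forms, has come furthest at the transition state, 80% of its change in bond order, and N1-C8, which breaks, least, 24%.

In the mode that belongs to the single imaginary frequency of 491i cm-1 at the transition state, N6-N1 has the largest share of the stretching of the two forming and breaking bonds: 56%.

The Wiberg orders of an atom's own changing bonds, summed at the reactant end of the path, then at the transition state, then at the product end: N1 (N6-N1 and N1-C8): 1.05, 1.59, 1.03, with its highest value at the transition state.

Of every 100 labelled nitrogen and oxygen atoms, in the steps computed for this set as this one was, that have two or more changing bonds and are more positive at the transition state than at either end of the path, the sum of these bonds' orders is highest at the transition state, by 0.10 or more against both ends, in 97, neither highest nor lowest by that much in 2, and lowest in 1; N1 is one of the 97 with the highest sum at the transition state.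

For the passage of the amino group from C8 to N6 the calculation gives a barrier of 55.6 kcal/mol in electronic energy above the minimum at the reactant end of the path at ωB97M-V/def2-TZVP//B3LYP-D3(BJ)/def2-SVP in the gas phase.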